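Take nothing on trust, and start with what is drawn. At the reactant end of the path stand two separate molecules, the azimine `C/[N:8]=[N+:5](\C)[N-:7]C(=O)C(F)(F)F` and the alkyne `c1coc([C:3]#[CH:4])n1`, and the whole change reads `C/[N:8]=[N+:5](\C)[N-:7]C(=O)C(F)(F)F.c1coc([C:3]#[CH:4])n1>>C[N:8]1[N:5](C)[N:7](C(=O)C(F)(F)F)[C:3](c2ncco2)=[CH:4]1`. The step drawn here, read from left to right, is a 1,3-dipolar cycloaddition of an azimine to an alkyne.

What do the labels say? In the azimine a chain of three nitrogens runs N8, N5, N7. N8 carries a methyl group and is drawn double-bonded to N5. N5 carries the second methyl group and the formal positive charge. N7 carries the formal negative charge and the trifluoroacetyl group. In the alkyne, C3 bears the oxazole ring, C4 bears hydrogen, and a triple bond joins the two. The product `C[N:8]1[N:5](C)[N:7](C(=O)C(F)(F)F)[C:3](c2ncco2)=[CH:4]1` has a new ring of five atoms. Walk round it and check: N8, N5, N7, C3, C4, and back to N8. N8 is now joined to C4, and N7 to C3, so two bonds form, N8-C4 and N7-C3. In the same step N8-N5 drops to a single bond and C4-C3 drops to a double bond.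

The drawings settle that much and nothing beyond it. Any figure from here on needs its terms. Barriers are counted from the complex of the two partners; unless something else is named they are given in electronic energy, in the gas phase, at B3LYP-D3(BJ)/def2-SVP. Bond orders are Wiberg bond orders in the IAO basis and charges are IAO charges.

In how many stages does the path run? The path runs in one stage.

Now the atoms themselves: how far apart do N8 and C4 stand near the start of the stretch, and N7 and C3? At 1% of the stretch of the path in which the bonds change the electronic energy at B3LYP-D3(BJ)/def2-SVP in the gas phase is 9.5 kcal/mol above the complex of the two partners, with N8-C4 at 2.48 Å (bond order 0.08), N7-C3 at 2.74 Å (0.04).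

Where on this stretch does the top of the climb stand? The transition state lies at 35% of the stretch of the path in which the bonds change.

And how is that place to be judged by the bonds? Judged by how far the bond changes have come, the transition state is early.

How high is the saddle point, then? The calculation gives a barrier of 16.1 kcal/mol in electronic energy above the complex of the two partners at B3LYP-D3(BJ)/def2-SVP in the gas phase. Checked at a second level, the same saddle point carries a barrier of 19.7 kcal/mol in electronic energy above the complex of the two partners at ωB97M-V/def2-TZVP//B3LYP-D3(BJ)/def2-SVP in the gas phase.

What do N8-C4 and N7-C3 look like on the far side of the saddle point? At 73% of the stretch of the path in which the bonds change the electronic energy at B3LYP-D3(BJ)/def2-SVP in the gas phase is 10.3 kcal/mol below the complex of the two partners, with N8-C4 at 1.46 Å (bond order 1.06), N7-C3 at 1.90 Å (0.65). At 73% of that stretch the path is not yet at its end: the energy there lies 41.2 kcal/mol above the minimum at the product end of the path. The step as a whole carries a reaction energy of -51.5 kcal/mol in electronic energy between the minima at the two ends of the path at B3LYP-D3(BJ)/def2-SVP in the gas phase.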